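What can be read off the drawings before any number is asked for? The diene `C[C:2]([CH:3]=[CH2:9])=[CH2:5]` carries a methyl group on C2, next to the terminal methylene carbon C5; the other terminal carbon, C9, is joined to C3, which bears only a hydrogen. The partner `O=C1NC(=O)[CH:4]=[CH:8]1` is a ring of five atoms in which C4 and C8 share a double bond and each has a carbonyl group as its neighbour, the two carbonyl groups being bridged by the nitrogen. The whole change is `C[C:2]([CH:3]=[CH2:9])=[CH2:5].O=C1NC(=O)[CH:4]=[CH:8]1>>C[C:2]1=[CH:3][CH2:9][C@@H:8]2C(=O)NC(=O)[C@@H:4]2[CH2:5]1`.

Which bonds have to change? C9-C8 forms and C5-C4 forms. C9-C3 drops to a single bond, C2-C5 drops to a single bond, C8-C4 drops to a single bond, and C3-C2 rises to a double bond. The reacting atoms close a ring of six atoms at the transition state. Where is the fork, if the bonds are the same? The two molecules can meet in two arrangements, named exo and endo, and both lead to the same drawn product, `CC1=CC[C@@H]2C(=O)NC(=O)[C@@H]2C1`.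

What would one say without a calculation? The forecaster reasoned that the methyl group on C2 is remote from the new bonds and would discriminate little between the two arrangements. It reasoned that in the endo arrangement the orbitals of the two carbonyl groups could mix with those of the diene at C2 and C3, a stabilisation that the exo arrangement would lack. The forecaster thought that the rigid imide ring should make this mixing about as effective as it can be, and that repulsion against the diene's hydrogens should cost little in either arrangement. The forecaster expected that the endo path would have the lower barrier, by a moderate margin, and that the functional used for the energies should add to the gap.

Before any energy can be weighed, the convention has to be known: the level is ωB97M-V/def2-TZVP//B3LYP-D3(BJ)/def2-SVP in the gas phase and the energies are given in electronic energy, unless something else is named; a barrier is counted from the separated molecules. On the order of the two barriers, the blind forecast that the endo path would have the lower barrier holds: the barrier in electronic energy above the separated molecules at ωB97M-V/def2-TZVP//B3LYP-D3(BJ)/def2-SVP in the gas phase on the endo path, 11.8 kcal/mol, is lower than that on the exo path, 15.4 kcal/mol. As to the size of the separation, the blind forecast of 2.0 kcal/mol for the gap by which the endo path would lie below the other, both barriers taken in electronic energy above the separated molecules at ωB97M-V/def2-TZVP//B3LYP-D3(BJ)/def2-SVP in the gas phase, came out 1.6 kcal/mol too small, which counts as a hit.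

How does each path look at its saddle point? A word on progress needs its definitions: charges are IAO charges and bond orders are Wiberg bond orders in the IAO basis, at B3LYP-D3(BJ)/def2-SVP. In the optimised exo structure, C9-C8 at the exo transition state, 2.30 Å, is longer than C5-C4, 2.26 Å, and C5-C4 and C9-C8 are about equally far along at the exo transition state. Turning to the other arrangement, C9-C8 at the endo transition state, 2.32 Å, is longer than C5-C4, 2.26 Å, and C5-C4 and C9-C8 are about equally far along at the endo transition state. Where along the way do the saddle points lie? By the computed bond orders, the transition state is early in both paths.

Do the two structures differ in anything that can be named atom by atom? Set side by side, the two paths are about the same in the C9-C8 distance, the C5-C4 distance, the charge on C9, the charge on C5, the charge on C8 and the charge on C4, all at the transition state.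

What about the far end of the reaction, given that the drawn product is the same? In the calculation, the reaction energy in electronic energy between the separate, relaxed molecules of the two sides at ωB97M-V/def2-TZVP//B3LYP-D3(BJ)/def2-SVP in the gas phase on the endo path, -51.3 kcal/mol, is lower than that on the exo path, -49.1 kcal/mol.

Does the order of the barriers hang on the level chosen for the energies? At the level of the geometries, the barrier in electronic energy above the separated molecules at B3LYP-D3(BJ)/def2-SVP in the gas phase on the endo path, 4.8 kcal/mol, is lower than that on the exo path, 8.8 kcal/mol.

What remains is the verdict from the common zero. Computed for both arrangements, the barrier in electronic energy above the separated molecules at ωB97M-V/def2-TZVP//B3LYP-D3(BJ)/def2-SVP in the gas phase of the endo path lies 3.6 kcal/mol below that of the exo path, and the endo path is favoured over the exo path, of the paths computed.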